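Student: How close can somebody come to the transition state of this rearrangement from the drawing alone, and what does the calculation give?

Let us begin with what the forecaster had to work with. It saw the reactant `CCO/[CH:5]=[CH:2]/[CH2:7][O:4][CH:9]=[CH2:3]` and the product `CCO[C@@H:5]([CH2:3][CH:9]=[O:4])[CH:2]=[CH2:7]`, the list of bonds that change, and the method to be used. It saw no energy, no distance and no bond order. From the drawings anyone can read the skeleton of the event. C3-C5 forms and O4-C7 breaks. C9-O4 rises to a double bond, and C7-C2 rises to a double bond. C3-C9 drops to a single bond, and C2-C5 drops to a single bond. The atoms C3, C9, O4, C7, C2 and C5 make up a ring of six atoms at the transition state, a chair. An ethoxy group stands on C5, the carbon that receives the new bond.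

Now the reasoning. The forecaster pictured a shift in which the six atoms pass through the chair while the pi bonds move over by one position. It reasoned that the making of a carbonyl group at C9 and O4 should release energy, and that this alone would push the transition state toward the reactant side. The forecaster thought that the ethoxy oxygen on C5 would stabilise positive character growing there while the bond from O4 to C7 loosens. It expected O4-C7 to stretch before C3-C5 closes, and it expected the barrier to come down somewhat against that of the parent ether lacking the ethoxy group. The forecaster judged that the ethyl chain should matter little to the ring. At the saddle point it expected the forming bond to be the longer of the two. Weighing these pulls, the forecaster concluded that the transition state would be balanced between the two ends of the path.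

Then the geometry. The optimised saddle point has C3-C5 measuring 2.39 Å at the transition state, and the same bond ends as C3-C5 measuring 1.54 Å at the product end of the path. The blind forecast of 2.25 Å for C3-C5 at the transition state came out 0.14 Å too short, which counts as a hit. The other bond starts as O4-C7 measuring 1.43 Å at the reactant end of the path and appears as O4-C7 measuring 2.05 Å at the transition state. For this distance, the forecast of 1.95 Å for O4-C7 came out 0.10 Å too short, which counts as a hit.

How far have the two bonds come? A word on definitions: bond orders are Wiberg bond orders in the IAO basis and charges are IAO charges. In the calculation C3-C5 has made 30% of its change in bond order at the transition state, while O4-C7 has made 64% of its change in bond order. Across the pair, the two forming and breaking bonds have made 47% of their change in bond order on average. On the position along the path, the blind forecast that the transition state would be central holds: the transition state is central.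

The height of the climb remains. As a convention, what follows is electronic energy at B3LYP-D3(BJ)/def2-SVP in the gas phase wherever nothing else is named, with each barrier counted from the minimum at the reactant end of the path. The calculation finds a barrier in electronic energy above the minimum at the reactant end of the path at B3LYP-D3(BJ)/def2-SVP in the gas phase that comes to 26.4 kcal/mol. The blind forecast of 26.0 kcal/mol for the barrier in electronic energy above the minimum at the reactant end of the path at B3LYP-D3(BJ)/def2-SVP in the gas phase came out 0.4 kcal/mol too low, which counts as a hit.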